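Student: How close can somebody come to this ring contraction who has only the drawn structures to go on?

Let me begin with what the forecaster had before it. It saw the reactant `C[C:4]1=[C:5]([OH:2])[C:7](=O)NC1=O` and the product `[H]/[O+:2]=[C-:5]/[C:4]1(C)C(=O)N[C:7]1=O`, the list of bonds that change, and the method that was going to be used. It saw no energy, no length and no bond order.

The drawings alone say a good deal. The reactant is a ring of five atoms. C4 carries a methyl group, C5 carries the hydroxyl group with O2, and C7 is a carbonyl carbon bonded to C5 and to the nitrogen. In the product C7 has moved. C7-C4 forms and C7-C5 breaks. The ring that remains has four atoms, and C5 now stands outside it, drawn with a negative formal charge next to a positive O2. The hydrogen stays on O2 and the methyl group stays on C4.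

From there the forecaster reasoned as follows. It thought that the reactant, a conjugated enol, should be a stable starting point. The product was expected to pay twice, once for the small ring and once for a carbene carbon that would no longer share in the enol's conjugation. The forecaster argued that donation from the hydroxyl oxygen should help the carbene, but that this help would not cover the cost. The step should therefore cost a great deal of energy, and the forecaster inferred that the transition state would lie close to the product. It pictured C7 bridging C4 and C5, where the forming bond should already be short and the breaking bond should be stretched but not yet cut. The forecaster also reasoned that the way back should need very little activation, so the forward barrier would lie only somewhat above the reaction energy.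

Now to the calculation, beginning with the geometry. At the saddle point the reacting atoms C4, C5 and C7 form a ring of three atoms, and the path runs in one stage. The vibration that carries the molecule across has a single imaginary frequency of 455i cm-1. The new bond starts the comparison: the optimised structure has C7-C4 at 1.78 Å at the transition state, on its way to C7-C4 at 1.57 Å at the product end of the path. On this length, the blind forecast of 1.85 Å for C7-C4 at the transition state came out 0.07 Å too long, which counts as a hit. The bond that is given up starts with C7-C5 at 1.51 Å at the reactant end of the path, and the saddle point shows C7-C5 at 1.99 Å at the transition state. The forecast of 2.05 Å for C7-C5 came out 0.06 Å too long, which counts as a hit.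

How far have the two bonds come by then? A convention is needed here: the bond orders are of Wiberg's kind, in the IAO basis and the charges are IAO charges, at B3LYP-D3(BJ)/def2-SVP. By that count C7-C4 has made 64% of its change in bond order at the transition state, and C7-C5 has made 67% of its change in bond order. The same analysis yields a synchronicity of 0.97 at the transition state. As to where the saddle point lies on the path, the blind forecast that the transition state would be late holds: the saddle point is late.

The energies remain, and they too need a convention: the level is ωB97M-V/def2-TZVP//B3LYP-D3(BJ)/def2-SVP in the gas phase and the energies are given in electronic energy, unless something else is named; a barrier is counted from the minimum at the reactant end of the path. Between the two ends, the calculation finds a reaction energy of 70.0 kcal/mol in electronic energy between the minima at the two ends of the path at ωB97M-V/def2-TZVP//B3LYP-D3(BJ)/def2-SVP in the gas phase. The climb to the saddle point comes out as a 79.7 kcal/mol barrier in electronic energy above the minimum at the reactant end of the path at ωB97M-V/def2-TZVP//B3LYP-D3(BJ)/def2-SVP in the gas phase. For that quantity, the blind forecast of 68.0 kcal/mol for the barrier in electronic energy above the minimum at the reactant end of the path at ωB97M-V/def2-TZVP//B3LYP-D3(BJ)/def2-SVP in the gas phase came out 11.7 kcal/mol too low.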